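`N#C[C:1]#[N+:2][O-:7].C[C:4]1=[CH:9]CCCC1=O>>C[C@@:4]12C(=O)CCC[C@@H:9]1[C:1](C#N)=[N:2][O:7]2`

`N#C[C:1]#[N+:2][O-:7].O=C1CCC[CH:9]=[C:4]1Cl>>N#C[C:1]1=[N:2][O:7][C@:4]2(Cl)C(=O)CCC[C@H:9]12`

One class holds both reactions shown: taken from left to right as drawn, either one is a 1,3-dipolar cycloaddition of a nitrile oxide to an alkene.

The single change between the two reactions is the group on C4: a methyl group in the methyl member, a chlorine atom in the chloro member. On the left-hand side of both members stand two molecules. One is the nitrile oxide, in which C1 carries a cyano group and is triply bonded to N2, with N2 bonded to O7; N2 bears a positive and O7 a negative formal charge. The other is a six-membered ring ketone whose ring holds the C4-C9 double bond, with C4 bonded to the carbonyl carbon. On the right-hand side of both members stands one molecule, in which a ring of five atoms, C1, N2, O7, C4 and C9, shares the C4-C9 bond with the six-membered ring. Two bonds are new: C1-C9 and O7-C4. No bond is gone as drawn. C1-N2 is triple on the left-hand side and double on the right-hand side, C4-C9 double on the left-hand side and single on the right-hand side, and the right-hand side carries neither formal charge. The group stands directly on C4, an atom whose bonds change: on the left-hand side at one end of the C4-C9 double bond, on the right-hand side on the carbon that carries the new bond to O7.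

A difference of 1.0 kcal/mol or less is too close to call; above that, the lower reaction energy is the more negative or less positive one; right-hand side less left-hand side, taken between the separate, relaxed molecules of the two sides: that is either member's reaction energy; the four reaction energies are computed at B3LYP-D3(BJ)/def2-SVP for the gas phase; the four numbers rest on the structures optimised at B3LYP-D3(BJ)/def2-SVP, on which the harmonic frequencies are computed at the same level; free energy is meant at 298.15 K, with each molecule as an ideal gas at 1 atm; a product that is one molecule has less free motion than the two reactants had, and only the free energy counts that loss of entropy.

The reaction energies in electronic energy are -37.0 kcal/mol (the methyl member) and -35.7 kcal/mol (the chloro member): the methyl member is lower in reaction energy by 1.3 kcal/mol.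

In free energy, -21.8 kcal/mol is computed as the reaction energy of the methyl member, -20.8 kcal/mol as that of the chloro member: too close to call, the difference being 1.0 kcal/mol.

On paper, the chloro member's reaction forwards and the methyl member's backwards add up to an exchange, whose energy is the chloro member's reaction energy less the methyl member's.

On going from electronic energy to free energy the reaction energy of the methyl member shifts by +15.2 kcal/mol, the one of the chloro member by +14.9 kcal/mol; with its sign, the difference is +1.3 kcal/mol before and +1.0 kcal/mol after the change, 0.3 kcal/mol apart.

The count for this class covers 865 pairs built from 961 reactions: a pair's difference changes by a median of 0.5 kcal/mol, against 17.2 kcal/mol for a reaction energy alone, both as sizes; in eight pairs out of ten the change is 1.0 kcal/mol or less; a lower member is named in electronic energy in 624 pairs; in free energy that member stays lower in 553, gives way in none, and the call is too close in 71; this pair is part of that count.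

If the pair is a new one of this class, carry the difference in electronic energy over unchanged; eight times out of ten the difference in free energy lies within 1.0 kcal/mol of that; in 553 of the 624 ranked pairs the lower member stays the same; one reaction energy alone shifts by 17.2 kcal/mol in the median, at least double the 0.5 kcal/mol of a difference; what is measured is the change of the kind of energy, not the error of the harmonic treatment.

Carried over unchanged, this pair's difference would be off by 0.3 kcal/mol, within the 1.0 kcal/mol allowed; the methyl member lies lower in electronic energy, while in free energy no lower member can be named.

How often such an estimate holds was counted on some computed cases of the class; for further cases it may hold less often.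

The electronic reaction energies are better taken from ωB97M-V/def2-TZVP, which on the same geometries gives -48.6 kcal/mol for the methyl member and -47.2 kcal/mol for the chloro member.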